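`C[c:10]1[n:3][cH:11][cH:2][n:7][n:1]1.C/[CH:6]=[CH:8]/C=O`

Two bonds have to be made, C10-C8 and C2-C6, and none has to be broken outright, in `C[c:10]1[n:3][cH:11][cH:2][n:7][n:1]1.C/[CH:6]=[CH:8]/C=O>>C[C@@:10]12[N:3]=[CH:11][C@@H:2]([N:7]=[N:1]1)[C@H:6](C)[C@H:8]2C=O`.

The step drawn here, read from left to right, is a Diels-Alder reaction of an azine with an alkene.

What are the two molecules on the left? `C[c:10]1[n:3][cH:11][cH:2][n:7][n:1]1` is a triazine, a six-membered ring of three nitrogen and three carbon atoms, with the ring order C10, N3, C11, C2, N7, N1. `C/[CH:6]=[CH:8]/C=O` is crotonaldehyde, with a double bond between C6 and C8.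

What sits at the reacting atoms? C10 carries a methyl group and C2 a hydrogen. C6 carries a methyl group and a hydrogen, and C8 carries the aldehyde group and a hydrogen.

What stands on the right? `C[C@@H:6]1[C@@H:8](C=O)[C@:10]2(C)[N:3]=[CH:11][C@H:2]1[N:7]=[N:1]2` is a single bicyclic molecule. Its bridgeheads C10 and C2 are joined by three bridges of two atoms each: N1 and N7, N3 and C11, C8 and C6. All four of C10, C2, C6 and C8 are stereocentres as drawn.

Which bonds of the two partners differ on that side? C10-N1, N7-C2, C10-N3 and C11-C2 drop to single bonds, and so does C8-C6. N1-N7 and N3-C11 rise to double bonds.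

One set of geometries, optimised at B3LYP-D3(BJ)/def2-SVP, serves both levels; each reaction energy is taken between the separate, relaxed molecules of the two sides; all energies are electronic energies in the gas phase. For this step the calculation gives a reaction energy of -8.1 kcal/mol at B3LYP-D3(BJ)/def2-SVP and of -12.8 kcal/mol at ωB97M-V/def2-TZVP: a shift of -4.7 kcal/mol. In this class, with 586 steps counted, the same change of level shifts the reaction energy by -3.8 kcal/mol in the median, by -5.1 kcal/mol to -2.7 kcal/mol in eight of ten; this step is among those counted and lies inside that span. As to a further step of the class, take 3.8 kcal/mol off the value at B3LYP-D3(BJ)/def2-SVP, and the result estimates its reaction energy at ωB97M-V/def2-TZVP, allowing 1.3 kcal/mol (how far the span above reaches from its median); what the margin covers is the shift's spread among the counted steps, not the error of either level. For this step the rule yields -8.1 kcal/mol less 3.8 kcal/mol, that is -11.9 kcal/mol; the calculation at ωB97M-V/def2-TZVP has -12.8 kcal/mol, a gap of 0.9 kcal/mol, inside the margin.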